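The cyanomethyl member is drawn as `CS[C:1](=[S:2])[O:7][CH2:5][CH2:8]CC#N>>CS[C:1]([SH:2])=[O:7].N#CC[CH:8]=[CH2:5]`, and the 3-cyanophenyl member as `CS[C:1](=[S:2])[O:7][CH2:5][CH2:8]c1cccc(C#N)c1>>CS[C:1]([SH:2])=[O:7].N#Cc1cccc([CH:8]=[CH2:5])c1`. In both, C1 carries the thiocarbonyl sulfur S2, a methylthio group and O7; O7 is bonded to the methylene carbon C5, and C5 to C8, which holds H8 and the varied group. As drawn, H8-S2 forms, and H8-C8 and C5-O7 break; the reacting atoms make a ring of six atoms at the transition state. C8-C5 rises to a double bond, O7-C1 rises to a double bond and C1-S2 drops to a single bond. The change sits directly on C8, an atom whose bond to H8 breaks: one member has a methylene group bearing the cyano group there, the other a benzene ring with the cyano group at its meta position.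

From these structures one would expect the ring on C8 to conjugate with the forming double bond, and the transition state should then already enjoy part of the stabilisation of the conjugated product. The forecaster reasoned that some negative charge would gather on C8 as H8 moved over as a proton. The ring and its cyano group should spread that charge and should make H8 easier to transfer. For the cyanomethyl member the forecaster assumed an inductive pull alone, with no conjugation into the forming double bond. The forecaster concluded that the 3-cyanophenyl member would have the lower barrier, and it judged how wide the gap would be.

Energies are given in electronic energy at ωB97M-V/def2-TZVP//B3LYP-D3(BJ)/def2-SVP in the gas phase and a barrier is counted from the reactant at its lowest located minimum, unless something else is named. The blind forecast that the 3-cyanophenyl member would have the lower barrier holds: the barrier in electronic energy above the reactant at its lowest located minimum at ωB97M-V/def2-TZVP//B3LYP-D3(BJ)/def2-SVP in the gas phase for the cyanomethyl member, 46.1 kcal/mol, is higher than that for the 3-cyanophenyl member, 44.6 kcal/mol. As for the width of the gap, the blind forecast of 3.0 kcal/mol for the gap by which the 3-cyanophenyl member would lie below the other, both barriers taken in electronic energy above the reactant at its lowest located minimum at ωB97M-V/def2-TZVP//B3LYP-D3(BJ)/def2-SVP in the gas phase, came out 1.5 kcal/mol too large, which counts as a hit. Stated from one member to the other, the barrier in electronic energy above the reactant at its lowest located minimum at ωB97M-V/def2-TZVP//B3LYP-D3(BJ)/def2-SVP in the gas phase of the 3-cyanophenyl member lies 1.5 kcal/mol below that of the cyanomethyl member.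

What stands at each transition state? Bond orders are Wiberg bond orders in the IAO basis and charges are IAO charges, at B3LYP-D3(BJ)/def2-SVP. The group sits on C8, and the next bond to ask about is H8-C8. At the transition state of the cyanomethyl member, C5-O7 is further along than H8-C8, and C5-O7 is further along than H8-C8 at the transition state of the 3-cyanophenyl member. Then comes the new bond to sulfur: at the transition state of the cyanomethyl member, H8-S2 is less advanced than C5-O7. At the atom that takes up H8, the two transition states show S2 with a charge of -0.18 e at the transition state of the cyanomethyl member and S2 with a charge of -0.16 e at the transition state of the 3-cyanophenyl member. The two members are about the same in the share of its change in bond order that H8-S2 has made, the share of its change in bond order that H8-C8 has made, the share of its change in bond order that C5-O7 has made, the charge on H8, the charge on C8, the charge on C5 and the charge on O7, all at the transition state. On the position along the path, the transition state is central in both members. Where the step ends, the reaction energy in electronic energy between the separate, relaxed molecules of the two sides at ωB97M-V/def2-TZVP//B3LYP-D3(BJ)/def2-SVP in the gas phase for the cyanomethyl member, 12.6 kcal/mol, and that for the 3-cyanophenyl member, 12.2 kcal/mol, are about the same. For the method that supplied the geometries, the barrier in electronic energy above the reactant at its lowest located minimum at B3LYP-D3(BJ)/def2-SVP in the gas phase for the 3-cyanophenyl member, 39.2 kcal/mol, is lower than that for the cyanomethyl member, 41.0 kcal/mol.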